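`C[Si](C)(C)[C:9]1=[CH:7][C@H:1]2[N:3]=[N:10][C@:8]1(C)[N:6]=[N:11]2>>C[Si](C)(C)[c:9]1[c:8](C)[n:10][n:3][cH:1][cH:7]1.[N:11]#[N:6]`

`CC1=[CH:7][C@@H:1]2[N:3]=[N:10][C@@:8]1(C)[N:6]=[N:11]2>>Cc1[c:8](C)[n:10][n:3][cH:1][cH:7]1.[N:11]#[N:6]`

The two reactions shown share their class: either one, taken from left to right as drawn, is a retro-Diels-Alder loss of dinitrogen from the bicyclic adduct of an azine and an alkyne.

The single change between the two structures is one group: the trimethylsilyl member has a trimethylsilyl group where the methyl member has a methyl group, on the carbon bonded to C7 and C8, labelled C9 in the trimethylsilyl member. On the left-hand side of each member stands one bicyclic molecule with bridgeheads C1 and C8, joined by three two-atom bridges: C7 and that carbon, N3 and N10, N11 and N6. On the right-hand side stand two molecules: dinitrogen, made of N6 and N11, and a six-membered ring of C1, C7, C8, N10, N3 and the group-bearing carbon. Two bonds break, C8-N6 and C1-N11. N6-N11 is a double bond on the left and a triple bond on the right. C8-N10, C1-N3 and C1-C7 gain double-bond character as bonds of the new ring, and N3-N10, drawn double on the left, is one of its ring bonds on the right. The changed group sits next to C8, an atom whose bond to N6 breaks, and two bonds away from C1. On the right-hand side it sits on the same carbon, next to C8.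

The level B3LYP-D3(BJ)/def2-SVP and electronic energy are common to the four reaction energies; reactants and products keep their gas-phase structures, and the solvent model is applied to these in a single-point calculation; both reaction energies are defined alike: the difference between the separate, relaxed molecules of the two sides, with the left-hand side subtracted; lower means more negative or less positive, and a lower member is named only where the two differ by more than 1.0 kcal/mol.

For the reaction energy in the gas phase the calculation returns -56.0 kcal/mol for the trimethylsilyl member and -59.7 kcal/mol for the methyl member; the methyl member's reaction energy is the lower of the two, by 3.7 kcal/mol.

The trimethylsilyl member has a reaction energy of -57.7 kcal/mol in a conductor-like polarizable continuum model of acetonitrile, the methyl member one of -61.6 kcal/mol; the methyl member's reaction energy is the lower of the two, by 3.9 kcal/mol.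

Run the methyl member's reaction forwards and the trimethylsilyl member's backwards, on paper: the energy of that exchange is the methyl member's reaction energy less the trimethylsilyl member's.

The shifts from the gas phase to the conductor-like model of acetonitrile are -1.7 kcal/mol (the trimethylsilyl member) and -1.9 kcal/mol (the methyl member); the difference reads -3.7 kcal/mol in the gas phase and -3.9 kcal/mol in the conductor-like model of acetonitrile and so changes by 0.2 kcal/mol.

Within the class (48 counted pairs from 35 reactions), the median shift of a reaction energy is 1.8 kcal/mol in size, the median change of a difference 0.2 kcal/mol; eight in ten differences change by 0.5 kcal/mol or less; for the 26 pairs that can be ranked in the gas phase, the ranking in the conductor-like model of acetonitrile is the same in 25, reversed in none and too close to call in 1; this pair is part of that count.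

On a further pair from this class, no correction is applied: the difference in the gas phase is taken over in the conductor-like model of acetonitrile, and eight times out of ten that misses by 0.5 kcal/mol or less; the lower member stays the lower in 25 of 26 pairs that can be ranked; for a single reaction energy the median shift is 1.8 kcal/mol, two times the difference's 0.2 kcal/mol or more; agreement between the two settings is counted; the accuracy of the continuum model is a separate matter.

Held against that rule, this pair's difference changes by 0.2 kcal/mol, within the rule's 0.5 kcal/mol; in the gas phase as in the conductor-like model of acetonitrile, the lower reaction energy belongs to the methyl member.

How often such an estimate holds was counted on some computed cases of the class; for further cases it may hold less often.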